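`N#CC[N:3]=[N+:6]=[N-:8].N#C[C:4](C#N)=[CH2:1]>>N#CC[N:3]1[N:6]=[N:8][CH2:1][C:4]1(C#N)C#N`

`Fc1cccc([N:3]=[N+:6]=[N-:8])c1.N#C[C:4](C#N)=[CH2:1]>>N#C[C:4]1(C#N)[N:3](c2cccc(F)c2)[N:6]=[N:8][CH2:1]1`

One class holds both reactions shown: taken from left to right as drawn, either one is a 1,3-dipolar cycloaddition of an azide to an alkene.

The alkene on the left-hand side is the same in both reactions: `N#C[C:4](C#N)=[CH2:1]`, with a methylene end at C1, doubly bonded to C4, and two cyano groups on C4. Its partner on the left-hand side is an azide, a chain of three nitrogen atoms, N3, N6 and N8, with a formal positive charge on N6 and a formal negative charge on N8. In the cyanomethyl member this azide is `N#CC[N:3]=[N+:6]=[N-:8]`, and in the 3-fluorophenyl member it is `Fc1cccc([N:3]=[N+:6]=[N-:8])c1`. The right-hand side of each reaction holds one neutral molecule with a ring of five atoms, N3, N6, N8, C1 and C4: `N#CC[N:3]1[N:6]=[N:8][CH2:1][C:4]1(C#N)C#N` in the cyanomethyl member and `N#C[C:4]1(C#N)[N:3](c2cccc(F)c2)[N:6]=[N:8][CH2:1]1` in the 3-fluorophenyl member. Two bonds stand on the right-hand side that are absent on the left-hand side: N3-C4 and N8-C1. C4-C1 drops to a single bond, and N3-N6 drops to a single bond. The one group that is changed is the substituent on N3: a cyanomethyl group in the cyanomethyl member, a 3-fluorophenyl group in the 3-fluorophenyl member. On the left-hand side it sits directly on N3, an atom whose bonds change, at the azide's end remote from N8. On the right-hand side it sits on the same atom, now a ring atom bonded to N6 and C4, next to the ring carbon that bears the two cyano groups.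

Only the medium changes; the reaction energies stay electronic and at B3LYP-D3(BJ)/def2-SVP; lower means further towards the negative; at 1.0 kcal/mol or less apart, two reaction energies are too close to call; right-hand side less left-hand side, taken between the separate, relaxed molecules of the two sides: that is either member's reaction energy; in the solvent model no structure is relaxed again: reactants and products stand as optimised in the gas phase.

In the gas phase, -17.6 kcal/mol is computed as the reaction energy of the cyanomethyl member, -16.3 kcal/mol as that of the 3-fluorophenyl member: the cyanomethyl member is lower in reaction energy by 1.3 kcal/mol.

In a conductor-like polarizable continuum model of toluene the cyanomethyl member shows a reaction energy of -17.3 kcal/mol, the 3-fluorophenyl member one of -15.8 kcal/mol; the difference comes to 1.5 kcal/mol, and the lower value belongs to the cyanomethyl member.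

Subtracting the cyanomethyl member's reaction energy from the 3-fluorophenyl member's gives the energy of a formal exchange: the 3-fluorophenyl member's reaction forwards, the cyanomethyl member's backwards.

The cyanomethyl member's reaction energy shifts by +0.3 kcal/mol between the gas phase and the conductor-like model of toluene; the 3-fluorophenyl member's shifts by +0.5 kcal/mol; the difference reads +1.3 kcal/mol in the gas phase and +1.5 kcal/mol in the conductor-like model of toluene and so changes by 0.2 kcal/mol.

From 758 reactions of this class 837 pairs were formed and counted: one reaction energy shifts by 0.5 kcal/mol and a pair's difference by 0.3 kcal/mol (median sizes); in eight pairs out of ten the difference changes by 0.7 kcal/mol at most; of 574 pairs with a lower member in the gas phase, that member is still the lower in the conductor-like model of toluene in 541, the other one in none, and the call is too close in 33; this pair was itself counted for the class.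

On a further pair from this class, the difference in the conductor-like model of toluene can be put equal to the one in the gas phase, a rule that is off by 0.7 kcal/mol or less eight times out of ten; the ranking is kept in 541 of 574 ranked pairs; a difference changes by 0.3 kcal/mol in the median, a reaction energy on its own shifts by 0.5 kcal/mol: more, though not twice as much; the counts compare one setting with the other and give no verdict on the continuum model.

The rule, applied to this pair, misses by 0.2 kcal/mol, within the 0.7 kcal/mol allowed; and the cyanomethyl member keeps the lower reaction energy from the gas phase to the conductor-like model of toluene.

How often such an estimate holds was counted on some computed cases of the class; for further cases it may hold less often.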